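The bonds to be made and broken stand in this line: `C[C:7](=[O:5])[N-:8][N+:1]#[C:4]c1cccc(C#N)c1>>C[c:7]1[o:5][c:4](-c2cccc(C#N)c2)[n:1][n:8]1`. The step drawn here, read from left to right, is a ring closure of an N-acyl nitrile imine to a 1,3,4-oxadiazole.

Which bond has to be made? C4-O5, the one new connection between atoms. Which has to be broken? None outright: every atom keeps its other neighbours, and three bonds change only their order.

Look now at what you start from. The reactant is an open chain with one negative and one positive formal charge. N8 holds the negative charge, N1 holds the positive one, and a single bond joins the two. On one side, N8 bears the acetyl group, in which C7 carries a methyl group and is double-bonded to O5. On the other side, N1 is triple-bonded to C4, and C4 carries a phenyl ring with a cyano group in the meta position. Do the cyano group and the methyl group take part? Neither has a bond that changes; both stand on each side of the arrow as drawn.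

What happens to the three other bonds? C7-O5 drops to a single bond. N8-C7 rises to a double bond. C4-N1, triple in the reactant, is drawn double in the product.

And the product? New in it is a five-membered ring, closed by C4-O5, with O5 now bonded to both C4 and C7. Both formal charges are gone. C7 bears the methyl group, and C4 bears the cyanophenyl ring.

Geometries from B3LYP-D3(BJ)/def2-SVP; on them electronic energies in the gas phase, barriers from the reactant at its lowest located minimum. The barrier of this step: 7.3 kcal/mol at M06-2X/def2-TZVP; 4.1 kcal/mol at ωB97M-V/def2-TZVP; the move, -3.2 kcal/mol. For that change the class's median is -3.2 kcal/mol over 97 steps computed alike; eight of ten lie between -3.4 kcal/mol and -3.1 kcal/mol; this step lies inside that span. The barrier at M06-2X/def2-TZVP with the class's median added came within 0.2 kcal/mol of the barrier at ωB97M-V/def2-TZVP in eight of ten or more of these steps: allow for as much on a next step of the class. On this step itself 7.3 kcal/mol with the median added gives 4.1 kcal/mol, 0.0 kcal/mol from the 4.1 kcal/mol at ωB97M-V/def2-TZVP: within that allowance; taken as it is, the barrier at M06-2X/def2-TZVP misses that at ωB97M-V/def2-TZVP by 3.2 kcal/mol; this step is itself among the 97 steps counted.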